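In `c1ccc([C:3]#[N+:2][CH2-:5])cc1` a phenyl group sits on C3, and N2 links C3 to the methylene end C5. In `FC(F)(F)OC[C:1]#[CH:4]` C4 carries one hydrogen, while C1 carries a methylene arm that ends in the trifluoromethoxy group. The change as drawn is `c1ccc([C:3]#[N+:2][CH2-:5])cc1.FC(F)(F)OC[C:1]#[CH:4]>>FC(F)(F)OC[C:1]1=[CH:4][C:3](c2ccccc2)=[N:2][CH2:5]1`. As drawn, from left to right, this step is a 1,3-dipolar cycloaddition of a nitrile ylide to an alkyne. C3-C4 and C5-C1 are the two bonds that form. The product holds a five-membered ring.

The forecaster reasoned that a nitrile ylide ranked among the most reactive dipoles, with high-lying frontier orbitals and no ring to stabilise it, though that last point is mistaken for this ylide, which has a conjugated phenyl ring on C3. The forecaster expected an easy approach at the open end of the alkyne. From the structures one would expect a low barrier in electronic energy, even after the cost of bending the linear dipole. The forecaster judged that the reaction should run strongly downhill, because two strong carbon-carbon bonds should take the place of an alkyne pi bond and the charge-separated ylide.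

For the climb to the saddle point, energies are given in electronic energy at ωB97M-V/def2-TZVP//B3LYP-D3(BJ)/def2-SVP in the gas phase, unless something else is named, and a barrier is counted from the separated molecules. The calculation finds a 5.4 kcal/mol barrier in electronic energy above the separated molecules at ωB97M-V/def2-TZVP//B3LYP-D3(BJ)/def2-SVP in the gas phase. The blind forecast of 8.0 kcal/mol for the barrier in electronic energy above the separated molecules at ωB97M-V/def2-TZVP//B3LYP-D3(BJ)/def2-SVP in the gas phase was 2.6 kcal/mol too high.

The next kind of energy brings a 5.9 kcal/mol barrier in electronic energy with zero-point energy above the separated molecules at ωB97M-V/def2-TZVP//B3LYP-D3(BJ)/def2-SVP in the gas phase. Going from electronic energy to electronic energy with zero-point energy at B3LYP-D3(BJ)/def2-SVP in the gas phase moves the barrier, counted from the separated molecules, by 0.5 kcal/mol, which counts as about the same. The step then shows a 5.9 kcal/mol barrier in enthalpy above the separated molecules at ωB97M-V/def2-TZVP//B3LYP-D3(BJ)/def2-SVP in the gas phase. Going from electronic energy to enthalpy at B3LYP-D3(BJ)/def2-SVP in the gas phase moves the barrier, counted from the separated molecules, by 0.5 kcal/mol, which counts as about the same.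

What fixes the rate of a step is the activation term that counts the thermal motion of the molecules along with the height of the saddle point. Here the step has a 17.5 kcal/mol barrier in free energy (harmonic, 1 atm) above the separated molecules at ωB97M-V/def2-TZVP//B3LYP-D3(BJ)/def2-SVP in the gas phase. Going from electronic energy to free energy (harmonic, 1 atm) at B3LYP-D3(BJ)/def2-SVP in the gas phase raises the barrier, counted from the separated molecules, by 12.1 kcal/mol. The other standard state gives a 15.6 kcal/mol barrier in free energy (harmonic, 1 M) above the separated molecules at ωB97M-V/def2-TZVP//B3LYP-D3(BJ)/def2-SVP in the gas phase. The treatment of the low modes brings a 19.2 kcal/mol barrier in free energy (low modes after Grimme, 1 atm) above the separated molecules at ωB97M-V/def2-TZVP//B3LYP-D3(BJ)/def2-SVP in the gas phase. With both choices in place, the step shows a 17.3 kcal/mol barrier in free energy (low modes after Grimme, 1 M) above the separated molecules at ωB97M-V/def2-TZVP//B3LYP-D3(BJ)/def2-SVP in the gas phase.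

The path closes with a reaction energy in electronic energy between the minima at the two ends of the path at ωB97M-V/def2-TZVP//B3LYP-D3(BJ)/def2-SVP in the gas phase that comes to -96.4 kcal/mol. The same path carries a reaction energy in electronic energy between the minima at the two ends of the path at B3LYP-D3(BJ)/def2-SVP in the gas phase that comes to -92.4 kcal/mol. The full step comes with a reaction energy in electronic energy between the separate, relaxed molecules of the two sides at ωB97M-V/def2-TZVP//B3LYP-D3(BJ)/def2-SVP in the gas phase that comes to -99.1 kcal/mol. The blind forecast of -80.0 kcal/mol for the reaction energy in electronic energy between the separate, relaxed molecules of the two sides at ωB97M-V/def2-TZVP//B3LYP-D3(BJ)/def2-SVP in the gas phase was 19.1 kcal/mol too high.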